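Start with the structures as drawn. `C[c:2]1[cH:4][cH:1][c:8](C)o1` is a five-membered ring of four carbons and one oxygen. A methyl group sits on C2 and another on C8, the two ring carbons bonded to the oxygen. C1 and C4 carry one hydrogen each, with C1 bonded to C8, C4 bonded to C2, and C1 bonded to C4. In `[CH2:5]=[CH:7]C=O` the double bond joins C7 and C5: C5 is a methylene end, and C7 carries the aldehyde group.

Which bonds must change? Two bonds form, C2-C5 and C8-C7, and these join the two molecules. C5-C7 drops to a single bond. C2-C4 and C1-C8 drop to single bonds as well, and C4-C1 rises to a double bond. The reacting atoms C2, C5, C7, C8, C1 and C4 form a ring of six atoms at the transition state.

Where, then, is the fork? The bonds are the same on both paths, and the paths go by two names, exo and endo, both with the aldehyde's carbonyl group s-cis to the C5-C7 double bond. The exo path ends in `C[C@@:2]12[CH:4]=[CH:1][C@@:8](C)(O1)[C@@H:7](C=O)[CH2:5]2` and the endo path in `C[C@:2]12[CH:4]=[CH:1][C@:8](C)(O1)[C@@H:7](C=O)[CH2:5]2`. As drawn, these two products have opposite configurations at C2 and C8 and the same configuration at C7.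

What would one expect from the structures alone? The forecaster reasoned that contact between the carbonyl and the diene would give the endo path some help. It thought, mistakenly, that a flat diene would offer poor overlap for that contact; flatness is normal for a reacting diene and does not hinder such overlap. The forecaster expected the endo aldehyde to come close to the methyl group on C8, but had the geometry the wrong way round: in the drawn products the exo aldehyde is the nearer to that group. From that mistaken premise it argued that the endo approach would carry a price that a furan without methyl groups would not pay. On the same mistaken premise, the exo aldehyde should stay clear of the ring and the methyl group. The forecaster expected that the exo path would have the lower barrier, and it expected a narrow gap to the endo path.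

How high are the two barriers? Unless something else is named, an energy here is an electronic energy at ωB97M-V/def2-TZVP on geometries from B3LYP-D3(BJ)/def2-SVP in the gas phase, and a barrier is counted from the separated molecules. Concerning the order of the two paths, the blind forecast that the exo path would have the lower barrier does not hold: the barrier in electronic energy above the separated molecules at ωB97M-V/def2-TZVP//B3LYP-D3(BJ)/def2-SVP in the gas phase on the endo path, 16.3 kcal/mol, is lower than that on the exo path, 17.4 kcal/mol. The blind forecast of 1.5 kcal/mol for the gap by which the exo path would lie below the other, both barriers taken in electronic energy above the separated molecules at ωB97M-V/def2-TZVP//B3LYP-D3(BJ)/def2-SVP in the gas phase, came out 2.6 kcal/mol too large.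

What does the comparison come to? Read as a difference between the two paths, the barrier in electronic energy above the separated molecules at ωB97M-V/def2-TZVP//B3LYP-D3(BJ)/def2-SVP in the gas phase of the exo path lies 1.1 kcal/mol above that of the endo path. The endo path is favoured over the exo path, of the paths computed.

What do the two saddle points look like? The bond orders are of Wiberg's kind, in the IAO basis, at B3LYP-D3(BJ)/def2-SVP. As for their place along the paths, the transition state is central in both paths. Bond by bond, the two paths are about the same in the mean share of their change in bond order that the two forming bonds have made, the share of its change in bond order that C2-C5 has made, the share of its change in bond order that C8-C7 has made and the synchronicity, all at the transition state. The two forming bonds can then be read one path at a time: at the endo transition state, C8-C7 is less advanced than C2-C5, and at the exo transition state, C2-C5 is further along than C8-C7.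

What of the two products? The reaction energy in electronic energy between the separate, relaxed molecules of the two sides at ωB97M-V/def2-TZVP//B3LYP-D3(BJ)/def2-SVP in the gas phase on the endo path, -13.1 kcal/mol, and that on the exo path, -13.5 kcal/mol, are about the same.

One more pair of barriers comes from the method of the geometries themselves: the barrier in electronic energy above the separated molecules at B3LYP-D3(BJ)/def2-SVP in the gas phase on the endo path, 11.4 kcal/mol, is lower than that on the exo path, 12.5 kcal/mol.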